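`C[C:6](=[O:9])[N:8](c1cccnc1)[SiH3:1]`

Si1-O9 is the bond to make and Si1-N8 is the bond to break in `C[C:6](=[O:9])[N:8](c1cccnc1)[SiH3:1]>>C/[C:6]([O:9][SiH3:1])=[N:8]\c1cccnc1`. The step drawn here, read from left to right, is a 1,3-shift of a silyl group from nitrogen to oxygen.

What do you have on the left? Read the reactant from its methyl end. A methyl group sits on C6, the carbonyl carbon, and C6 carries O9 through a double bond and N8 through a single bond, so you are looking at an amide. What does N8 carry? It has three neighbours: C6, Si1 and a carbon of a pyridine ring. That ring has six atoms, five carbons and one nitrogen, and one ring carbon stands between the ring nitrogen and the carbon bonded to N8. N8 bears no hydrogen. And Si1? It bears three hydrogens and N8, and those three hydrogens stay on it through the step. O9 is bonded to C6 alone.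

Which atoms take part in the change? There are four: Si1, N8, C6 and O9. The methyl group and the pyridine ring appear on both sides as they stand.

Now turn to the right side. What is new there? Si1-O9 is the new bond, N8-C6 rises to a double bond, and C6-O9 drops to a single bond. The silyl group now sits on O9, which bears C6 and Si1. C6 keeps its methyl group, and N8 bears the ring carbon and its double bond to C6. Both molecules are neutral, and no atom carries a formal charge as drawn.

Electronic energies in the gas phase, barriers from the reactant at its lowest located minimum; both levels on geometries from B3LYP-D3(BJ)/def2-SVP. From B3LYP-D3(BJ)/def2-SVP to ωB97M-V/def2-TZVP this step's barrier goes from 12.0 kcal/mol to 10.6 kcal/mol: by -1.4 kcal/mol. Over 105 steps of the class, computed alike, that change has a median of -2.1 kcal/mol; its middle eight tenths run from -3.5 kcal/mol to -1.5 kcal/mol: this step lies over the upper end of that span. A next step of this class computed alike: its barrier at B3LYP-D3(BJ)/def2-SVP plus the class's median, give or take 1.4 kcal/mol, is what to expect at ωB97M-V/def2-TZVP: it held in eight of ten or more of these steps. For this step too the sum came within the allowance: 9.9 kcal/mol, 0.7 kcal/mol from its barrier at ωB97M-V/def2-TZVP; that allowance is the span's longer side: a step can lie beyond the nearer end of the span and within the allowance; taken as it is, the barrier at B3LYP-D3(BJ)/def2-SVP misses that at ωB97M-V/def2-TZVP by 1.4 kcal/mol; this step is one of the 105 steps counted.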